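`CC(C)[C:2]([N:5](C)[CH2:7][CH:3]=[CH2:8])=[CH2:9]`

Start with the groups on the reacting atoms, as drawn. C2 carries an isopropyl group, is bonded to N5, and has a double bond to C9, a methylene end. N5 carries a methyl group and is also bonded to C7, a methylene. C7 is joined to C3, which holds one hydrogen and has a double bond to C8, another methylene end. So the nitrogen has a carbon-carbon double bond on each side: one directly on it at C2, the other one carbon away through C7.

The step as drawn: `CC(C)[C:2]([N:5](C)[CH2:7][CH:3]=[CH2:8])=[CH2:9]>>CC(C)/[C:2](=[N:5]/C)[CH2:9][CH2:8][CH:3]=[CH2:7]`.

Walk along the reactant from one end: C9, C2, N5, C7, C3, C8. That is a chain of six atoms with a double bond at each end, and its two end atoms, C9 and C8, are unbonded. Now check the product side. C9-C8 forms, joining the two methylene ends. N5-C7 breaks, so the nitrogen loses the allyl chain. C2 swaps its double-bond partner, from C9 in the reactant to N5 in the product. C3 swaps as well, from C8 to C7, and C7 is the methylene end of the new chain. No bond to the isopropyl group or to the methyl group changes. The product has a carbon-nitrogen double bond at C2, and the four-carbon tail on C2 runs through C9, C8 and C3 to C7. All of this happens in the same step, and at the saddle point the reacting atoms form a ring of six atoms, a chair.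

Energies are electronic, at B3LYP-D3(BJ)/def2-SVP; the barrier is counted from the minimum at the reactant end of the path; each number in a solvent rests on single points at the gas-phase geometries and is set against the gas phase; 0.5 kcal/mol or less counts as about the same. For this one step the calculation finds a barrier of 34.1 kcal/mol in the gas phase. Acetonitrile leaves the barrier unchanged to the tenth of a kcal/mol in the conductor-like model and raises it by 0.1 kcal/mol in SMD: both count as about the same as in the gas phase. Toluene leaves the barrier unchanged to the tenth of a kcal/mol in the conductor-like model and raises it by 0.1 kcal/mol in SMD: both count as about the same as in the gas phase. Between the two solvents in the conductor-like model the barrier differs by 0.0 kcal/mol, which counts as about the same. The charges are IAO charges. The labelled atoms are the six of the chain as drawn, C9, C2, N5, C7, C3 and C8: C9-C8 forms, N5-C7 breaks, C2-N5 rises to a double bond, C7-C3 rises to a double bond, C9-C2 drops to a single bond, and C3-C8 drops to a single bond. Signs aside, the labelled atoms bear about as much charge at the transition state as at the reactant end of the path. Take 100 steps computed alike whose labelled atoms bear about as much charge, signs aside, at the transition state: acetonitrile in the conductor-like model lowers the barrier in 48 of them, leaves it about the same in 35 and raises it in 17; this step is among the 35 with about the same barrier; in SMD acetonitrile leaves this step's barrier about the same.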